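What bonds have to be made and broken to reach the product of `c1ccc([CH:9]=[N+:3]=[N-:2])cc1.FC(F)(F)[C:1]#[CH:8]>>FC(F)(F)[C:1]1=[CH:8][N:2]=[N:3][C@@H:9]1c1ccccc1`, and what stands at the atoms that react?

The bonds to be made are C9-C1 and N2-C8; none is broken outright, and every atom keeps the partners it has on the left side.

The step drawn here, read from left to right, is a 1,3-dipolar cycloaddition of a diazo compound to an alkyne.

The diazo compound `[N-:2]=[N+:3]=[CH:9]c1ccccc1` is a benzene ring carrying a chain of three atoms: C9, N3 and the terminal N2. C9 bears the phenyl group and one hydrogen and is doubly bonded to N3, which carries a positive formal charge, while N2 carries a negative formal charge. The alkyne `[CH:8]#[C:1]C(F)(F)F` has the triple bond C1-C8, with the trifluoromethyl group on C1 and one hydrogen on C8, the terminal carbon.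

The product `FC(F)(F)[C:1]1=[CH:8][N:2]=[N:3][C@@H:9]1c1ccccc1` is a ring of five atoms, three carbons and two nitrogens. The new bond C9-C1 joins the carbon bearing the phenyl group to the carbon bearing the trifluoromethyl group, and the new bond N2-C8 joins the terminal nitrogen to the carbon bearing the hydrogen. C9-N3 drops to a single bond. The triple bond C1-C8 is a double bond in the product. The formal charges on N2 and N3 are gone. C9 now carries four different partners, namely hydrogen, the phenyl group, N3 and C1, and it is a stereocentre, drawn as one enantiomer.

A reaction energy is the difference between the separate, relaxed molecules of the two sides; the comparison is of electronic energies in the gas phase; the geometries come from B3LYP-D3(BJ)/def2-SVP and stay the same at both levels.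

From B3LYP-D3(BJ)/def2-SVP to B3LYP-D3(BJ)/def2-TZVP this step's reaction energy goes from -54.5 kcal/mol to -48.5 kcal/mol; that is a shift of +6.0 kcal/mol.

In this class, with 479 steps counted, shifts run from +4.5 kcal/mol to +7.5 kcal/mol in eight cases of ten, with a median of +5.4 kcal/mol; this step is among those counted and lies inside that span.

For a further step in this class, its reaction energy at B3LYP-D3(BJ)/def2-SVP plus 5.4 kcal/mol stands for the one at B3LYP-D3(BJ)/def2-TZVP, with a margin of 2.1 kcal/mol, that span's farthest reach from its median; what the margin covers is the shift's spread among the counted steps, not the error of either level.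

Applied to this step, the rule turns -54.5 kcal/mol into -49.1 kcal/mol (plus 5.4 kcal/mol), against -48.5 kcal/mol at B3LYP-D3(BJ)/def2-TZVP; 0.6 kcal/mol apart, inside the margin. With the geometries unchanged, a better level, ωB97M-V/def2-TZVP, gives this step a reaction energy of -57.7 kcal/mol.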